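`C[Si](C)(C)O[C:6]1=[CH:1][CH2:9][S:3](=O)(=O)[C@@H:5]1C`

Notes to self, sulfone ring step. S3 carries two oxygens and sits between two carbons, C5 and C9. C5 bears a methyl group and a hydrogen and is a stereocentre as drawn, while C9 is a plain methylene. Next to C5 stands C6, which holds the trimethylsilyloxy group, and next to C9 stands C1, a carbon with one hydrogen. C6 and C1 share the ring's double bond. The ring has five atoms: S3, C5, C6, C1 and C9, in that order.

The reaction as drawn: `C[Si](C)(C)O[C:6]1=[CH:1][CH2:9][S:3](=O)(=O)[C@@H:5]1C>>C[Si](C)(C)O/[C:6](=[CH:5]\C)[CH:1]=[CH2:9].O=[S:3]=O`.

On the product side stand a diene and sulfur dioxide. Reading across, S3 has no carbon neighbour left, so C5-S3 breaks and C9-S3 breaks in the same step. No new connection appears: every pair of atoms bonded in the products was already bonded in the reactant. What changes among the carbons is bond order. C5-C6 rises to a double bond, C1-C9 rises to a double bond, and C6-C1 drops to a single bond. So the one double bond in the middle of the carbon chain becomes two at its ends, with C6-C1 as the single link between them. No hydrogen moves: C1, C5 and C9 keep theirs. The trimethylsilyloxy group stays on C6, and S3 keeps both its oxygens. C5 is a double-bond carbon in the product and no stereocentre, and the drawn product has the methyl group and the silyloxy oxygen cis across C5-C6. C5 and C9, the two carbons bonded to S3, become the ends of the diene, and those ends differ: C5 keeps its methyl group, C9 has hydrogens alone.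

No structure was relaxed in a solvent: each number there rests on single points at the gas-phase geometries and is set against the gas phase; energies are electronic, at B3LYP-D3(BJ)/def2-SVP, the barrier counted from the minimum at the reactant end of the path; 0.5 kcal/mol or less counts as about the same. The saddle point in question connects the sulfone ring to the diene and sulfur dioxide. For this step the calculation finds a barrier of 16.0 kcal/mol in the gas phase. The conductor-like model raises the barrier by 1.3 kcal/mol in acetonitrile and raises it by 0.8 kcal/mol in toluene. SMD raises the barrier by 1.2 kcal/mol in acetonitrile and raises it by 0.8 kcal/mol in toluene. The conductor-like model and SMD lie within 0.5 kcal/mol of each other in the barrier, for each solvent. The charges are IAO charges. The labelled atoms are S3 and the ring carbons C1, C5, C6 and C9: at them C5-S3 and C9-S3 break, C5-C6 rises to a double bond, C1-C9 rises to a double bond, and C6-C1 drops to a single bond. Signs aside, the labelled atoms bear 0.56 e less charge at the transition state than at the reactant end of the path. Of every 100 steps computed alike whose labelled atoms bear over 0.10 e less charge, signs aside, at the transition state, acetonitrile in the conductor-like model lowers the barrier in 31, leaves it about the same in 35 and raises it in 34: this step is one of the 34 with the higher barrier; in SMD acetonitrile raises this step's barrier. This step's gas-phase barrier is better taken from ωB97M-V/def2-TZVP, which on the same geometries gives 30.2 kcal/mol.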